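`CC[C@@:8]1(C2CC2)[CH2:1][C:4](=O)[O:2]1>>CC[C:8](C1CC1)=[O:2].O=[C:4]=[CH2:1]`

`CC[C@@:8]1(c2cc(F)cc(F)c2)[CH2:1][C:4](=O)[O:2]1>>CC[C:8](c1cc(F)cc(F)c1)=[O:2].O=[C:4]=[CH2:1]`

The pair shown is made of two reactions of a single class: each time, from left to right as drawn, a [2+2] cycloreversion of a beta-lactone to a ketene and a carbonyl compound.

The cyclopropyl member and the 3,5-difluorophenyl member share one frame: each has a single molecule on its left-hand side and two molecules on its right-hand side, and one of those two is ketene in both cases. Each left-hand molecule contains a four-membered ring. The ring atoms are the quaternary carbon C8, the methylene carbon C1, the carbonyl carbon C4 and the oxygen O2; C8 is bonded to C1 and to O2, and C4 is bonded to C1 and to O2. Outside the ring, C4 bears a doubly bonded oxygen, and C8 bears an ethyl group and the group that varies. The right-hand side holds a ketone, with C8 as its carbonyl carbon and O2 as its carbonyl oxygen, and ketene, made up of C1, C4 and the oxygen already doubly bonded to C4. In both reactions, C1-C8 and O2-C4 break. C1-C4 rises to a double bond, and C8-O2 rises to a double bond. The one group changed is the substituent on C8: a cyclopropyl group in the cyclopropyl member, a 3,5-difluorophenyl group in the 3,5-difluorophenyl member. On the left-hand side it sits directly on C8, an atom whose bonds change. On the right-hand side it sits on C8 of the ketone, and the ketene contains no part of it.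

The structures of reactants and products were optimised once, at B3LYP-D3(BJ)/def2-SVP, and their harmonic frequencies come from that level too; right-hand side less left-hand side, taken between the separate, relaxed molecules of the two sides: that is either member's reaction energy; the level B3LYP-D3(BJ)/def2-SVP and the gas phase are common to the four reaction energies; which member has the lower, that is the more negative, reaction energy is said only for differences above 1.0 kcal/mol; in the free energies the temperature is 298.15 K and each molecule is an ideal gas at 1 atm; both reactions split one molecule into two; the entropy gained with the new free motion enters only the free energy, with a minus sign.

The cyclopropyl member's reaction energy in electronic energy amounts to 25.4 kcal/mol, the 3,5-difluorophenyl member's to 26.3 kcal/mol: a difference of 0.9 kcal/mol, too close to call.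

Taken in free energy, the reaction energy is 7.4 kcal/mol in the cyclopropyl member's case and 9.1 kcal/mol in the 3,5-difluorophenyl member's; the difference comes to 1.7 kcal/mol, and the lower value belongs to the cyclopropyl member.

Subtracting the cyclopropyl member's reaction energy from the 3,5-difluorophenyl member's gives the energy of a formal exchange: the 3,5-difluorophenyl member's reaction forwards, the cyclopropyl member's backwards.

The cyclopropyl member's reaction energy shifts by -18.0 kcal/mol between electronic energy and free energy; the 3,5-difluorophenyl member's shifts by -17.2 kcal/mol; with its sign, the difference is +0.9 kcal/mol before and +1.7 kcal/mol after the change, 0.8 kcal/mol apart.

From 138 reactions of this class 170 pairs were formed and counted: 0.6 kcal/mol is the median size of a difference's change, 17.6 kcal/mol that of a reaction energy's shift; in eight pairs out of ten the change is 1.1 kcal/mol or less; ranking is possible in electronic energy for 136 pairs: in free energy the ranking comes out the same in 124, opposite in none, too close to call in 12; this pair is one of the pairs counted for the class.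

In the case of one more pair from this class, estimate the difference in free energy by the one in electronic energy; eight times out of ten the two lie within 1.1 kcal/mol; in 124 of the 136 ranked pairs the lower member stays the same; a difference changes by 0.6 kcal/mol in the median, a reaction energy on its own shifts by 17.6 kcal/mol: at least twice as much; what is measured is the change of the kind of energy, not the error of the harmonic treatment.

In this pair the difference changes by 0.8 kcal/mol, within the rule's 1.1 kcal/mol; the call is too close in electronic energy; in free energy the lower reaction energy belongs to the cyclopropyl member.

How often such an estimate holds was counted on some computed cases of the class; for further cases it may hold less often.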